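What could the forecaster see, and what not? It saw the drawn reaction `C/[C:4]([C:3]#N)=[CH:9]/[N:8](N)N>>C[C:4]#[CH:9].N#[C:3][N:8](N)N`, the list of bonds that change, and the method to be used. It saw no length, no bond order and no energy.

What do the structures say by themselves? The reactant `C/[C:4]([C:3]#N)=[CH:9]/[N:8](N)N` carries the cyano carbon C3 on C4, and the nitrogen N8 on C9. On the product side stand two molecules, `C[C:4]#[CH:9]` and `N#[C:3][N:8](N)N`. Between the two pictures N8-C3 forms, C4-C3 breaks and N8-C9 breaks. The reacting atoms C3, C4, C9 and N8 make up a ring of four atoms at the transition state.

How did the forecaster come to its barrier? The forecaster reasoned that a four-centre elimination has to give up two strong bonds to the vinyl carbons, so the barrier should be very high. It thought that the cyano carbon could take up the lone pair of N8 through its pi system, and that this should take something off the barrier. The forecaster assumed that the push-pull character of the reactant would let the transition state polarise, which should help as well.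

What did it picture for the geometry? The forecaster pictured the cyano group bridging between C4 and N8, with the new bond to nitrogen expected to be only partly made. It reasoned that the nitrogen must leave C9 as it picks up the cyano carbon, so N8-C9 should be clearly stretched. The forecaster judged that an energetically costly step with both breaking bonds elongated should have a late transition state.

Bond orders (Wiberg, IAO basis) and IAO charges are ours, at B3LYP-D3(BJ)/def2-SVP on the geometries of the RGD1 data set. The saddle point and the energies are that set's own: electronic energies at B3LYP-D3/TZVP in the gas phase, each side as the set optimised it, each molecule on its own. The set assigned the saddle point to this reaction with a trained classifier, and it reports no path followed from it at a DFT level.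

How close are N8 and C3 at the saddle point? The optimised structure has N8-C3 measuring 1.54 Å at the transition state, with an N8-C3 bond order of 0.82. On this distance, the forecast of 1.85 Å for N8-C3 was 0.31 Å too long.

And the bond from nitrogen to C9? The same structure shows N8-C9 measuring 2.28 Å, which goes with an N8-C9 bond order of 0.29. The forecast of 1.95 Å for N8-C9 was 0.33 Å too short.

What of the third bond? For the link between C4 and the cyano carbon, the calculation finds C4-C3 measuring 1.69 Å, and the bond order of N8-C9 at the transition state, 0.29, is smaller than that of C4-C3, 0.64. Between the two vinyl carbons there is a C4-C9 bond order of 2.20 at the transition state.

How high is the barrier? The climb comes out as a barrier of 91.2 kcal/mol above the reactant. As for its height, the blind forecast of 98.0 kcal/mol for the barrier was 6.8 kcal/mol too high.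

Where do the products stand? The step has a 46.7 kcal/mol reaction energy. The way back has a 44.6 kcal/mol reverse barrier above the separate products.

How far has each bond come at the saddle point? In shares of the change in bond order, N8-C3 has made 70% of its change in bond order at the transition state, and N8-C9 has made 72% of its change in bond order. For the remaining bond, C4-C3 has made 42% of its change in bond order. On average the three forming and breaking bonds stand at 61% of their change in bond order. Regarding the look of the transition state: the blind forecast that the transition state would be late holds: the saddle point is late.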